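Let us begin with the molecule on the board: `C/[CH:3]=[CH:2]\[CH2:8][O:6]/[CH:9]=[CH:1]/Oc1ccccc1`. We read along the chain from the left. C3 carries a methyl group and is double-bonded to C2. C2 is joined to the methylene carbon C8, and C8 is joined to the oxygen O6. On the far side of O6 stands C9, double-bonded to C1, and C1 carries the phenoxy group. The methyl group and the phenoxy group therefore sit on the two carbons that are going to meet, C3 and C1.

We can draw the change in two ways. One is the boat path, `C/[CH:3]=[CH:2]\[CH2:8][O:6]/[CH:9]=[CH:1]/Oc1ccccc1>>C[C@@H:3]([CH:2]=[CH2:8])[C@@H:1](Oc1ccccc1)[CH:9]=[O:6]`, and the other is the chair path, `C/[CH:3]=[CH:2]\[CH2:8][O:6]/[CH:9]=[CH:1]/Oc1ccccc1>>C[C@@H:3]([CH:2]=[CH2:8])[C@H:1](Oc1ccccc1)[CH:9]=[O:6]`. On both, C1-C3 forms and O6-C8 breaks. C9-O6 rises to a double bond and C8-C2 rises to a double bond, while C1-C9 and C2-C3 drop to single bonds. The ring of reacting atoms holds C1, C9, O6, C8, C2 and C3. The bonds are common to the paths, so the fork lies in the shape of that ring at the saddle point: roughly as in the boat form of cyclohexane on the one path, roughly as in its chair form on the other. The products carry opposite configurations at C1 as drawn: `C=C[C@H](C)[C@H](C=O)Oc1ccccc1` from the boat path and `C=C[C@H](C)[C@@H](C=O)Oc1ccccc1` from the chair path.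

Three questions stand on the board. How far have the changing bonds come at each saddle point? How high is each barrier? And what goes with the barrier in this pair?

We take the boat path and look at its saddle point, which shows lengths of 2.63 Å for C1-C3 and 2.10 Å for O6-C8 at the boat transition state. To follow how far these bonds have come, we note that the bond orders are of Wiberg's kind, in the IAO basis, at B3LYP-D3(BJ)/def2-SVP. C1-C3 stands at 22% of its change in bond order at the boat transition state, and O6-C8 stands at 66% of its change in bond order. O6-C8 is further along than C1-C3 at the boat transition state.

Now we turn to the chair path, whose optimised saddle point has lengths of 2.44 Å for C1-C3 and 1.98 Å for O6-C8 at the chair transition state. C1-C3 stands at 26% of its change in bond order, and O6-C8 stands at 58% of its change in bond order. At the chair transition state, C1-C3 is less advanced than O6-C8. Placing each saddle point along its path, the transition state is central in both paths.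

Energies come next. The setting, unless another is named: electronic energy, ωB97M-V/def2-TZVP//B3LYP-D3(BJ)/def2-SVP, the gas phase, with a barrier measured from the reactant at its lowest located minimum. For the two barriers, from the chair path to the boat path the barrier in electronic energy above the reactant at its lowest located minimum at ωB97M-V/def2-TZVP//B3LYP-D3(BJ)/def2-SVP in the gas phase goes up by 7.4 kcal/mol, from 29.4 kcal/mol to 36.8 kcal/mol. For the fork we drew, the chair path is favoured over the boat path, of the paths computed. Beside that stands a second pair of barriers: the barrier in electronic energy above the reactant at its lowest located minimum at B3LYP-D3(BJ)/def2-SVP in the gas phase on the chair path, 22.3 kcal/mol, is lower than that on the boat path, 27.9 kcal/mol. At the product end of the two paths, the reaction energy in electronic energy between the reactant and the product, each at its lowest located minimum at ωB97M-V/def2-TZVP//B3LYP-D3(BJ)/def2-SVP in the gas phase on the chair path, -20.5 kcal/mol, is lower than that on the boat path, -19.4 kcal/mol.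

Now we set the two saddle points side by side, starting with the bond that forms. C1-C3 at the chair transition state, 2.44 Å, is shorter than that bond at the boat transition state, 2.63 Å, and the share of its change in bond order that C1-C3 has made at the chair transition state, 26%, and that at the boat transition state, 22%, are about the same. We move on to the bond that breaks. O6-C8 at the chair transition state, 1.98 Å, is shorter than that bond at the boat transition state, 2.10 Å, and the share of its change in bond order that O6-C8 has made at the boat transition state, 66%, is larger than that at the chair transition state, 58%.

Does the barrier go along with the O6-C8 distance at the transition state?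

In this pair the lower barrier in electronic energy above the reactant at its lowest located minimum at ωB97M-V/def2-TZVP//B3LYP-D3(BJ)/def2-SVP in the gas phase goes with the shorter O6-C8 distance at the transition state.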